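`CC(C)Oc1ccc(/[C:3](=[N:6]\C)[N:4]=[N+:7]=[N-:9])cc1`

The bonds to watch are N6-N9, C3-N4, N6-C3 and N7-N9 in `CC(C)Oc1ccc(/[C:3](=[N:6]\C)[N:4]=[N+:7]=[N-:9])cc1>>CC(C)Oc1ccc(-[c:3]2[n:6](C)[n:9][n:7][n:4]2)cc1`. N6 carries the methyl group and is double-bonded to C3, which also holds the aryl ring with its isopropoxy group. C3 carries the azide chain through N4, and that chain runs N4, N7, N9. The one new bond is N6-N9, which joins the end atom of the chain to N6. Nothing breaks as drawn. C3-N4 gains double-bond character, N6-C3 and N4-N7 drop to single bonds, and the order of N7-N9 goes down. The product `CC(C)Oc1ccc(-c2nnnn2C)cc1` carries a five-membered ring of four nitrogens and one carbon.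

The step drawn here, read from left to right, is an azide-tetrazole ring closure.

How high is the barrier to closing N6-N9? Does that height change with the kind of energy quoted? And from which minimum is the count made?

For all that comes, energies are given in electronic energy at ωB97M-V/def2-TZVP//B3LYP-D3(BJ)/def2-SVP in the gas phase, unless something else is named, and a barrier is counted from the reactant at its lowest located minimum. For this ring closure the calculation finds a 13.7 kcal/mol barrier in electronic energy above the reactant at its lowest located minimum at ωB97M-V/def2-TZVP//B3LYP-D3(BJ)/def2-SVP in the gas phase.

With the zero-point term included, the step has a 13.3 kcal/mol barrier in electronic energy with zero-point energy above the reactant at its lowest located minimum at ωB97M-V/def2-TZVP//B3LYP-D3(BJ)/def2-SVP in the gas phase. Going from electronic energy to electronic energy with zero-point energy at B3LYP-D3(BJ)/def2-SVP in the gas phase moves the barrier, counted from the reactant at its lowest located minimum, by 0.4 kcal/mol, which counts as about the same. Enthalpy is the next kind of energy, and here the step carries a 12.8 kcal/mol barrier in enthalpy above the reactant at its lowest located minimum at ωB97M-V/def2-TZVP//B3LYP-D3(BJ)/def2-SVP in the gas phase. Going from electronic energy to enthalpy at B3LYP-D3(BJ)/def2-SVP in the gas phase moves the barrier, counted from the reactant at its lowest located minimum, by 0.9 kcal/mol, which counts as about the same. Free energy in its harmonic form gives the step a 14.0 kcal/mol barrier in free energy (harmonic, 1 atm) above the reactant at its lowest located minimum at ωB97M-V/def2-TZVP//B3LYP-D3(BJ)/def2-SVP in the gas phase. With the low modes treated after Grimme, the calculation arrives at a 13.8 kcal/mol barrier in free energy (low modes after Grimme, 1 atm) above the reactant at its lowest located minimum at ωB97M-V/def2-TZVP//B3LYP-D3(BJ)/def2-SVP in the gas phase.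

The standard state of a free energy for a dissolved species is the fixed concentration to which that species is referred. Referred to that concentration, the harmonic treatment leaves the step with a 14.0 kcal/mol barrier in free energy (harmonic, 1 M) above the reactant at its lowest located minimum at ωB97M-V/def2-TZVP//B3LYP-D3(BJ)/def2-SVP in the gas phase. The treatment after Grimme then stands at a 13.8 kcal/mol barrier in free energy (low modes after Grimme, 1 M) above the reactant at its lowest located minimum at ωB97M-V/def2-TZVP//B3LYP-D3(BJ)/def2-SVP in the gas phase.

From where is the climb counted? Each barrier so far starts at the lowest minimum of the reactant. The path itself begins at the minimum at its reactant end, and from that point the step has a 13.6 kcal/mol barrier in electronic energy above the minimum at the reactant end of the path at ωB97M-V/def2-TZVP//B3LYP-D3(BJ)/def2-SVP in the gas phase.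

Where does the step lead?

The step has a -23.6 kcal/mol reaction energy in electronic energy between the minima at the two ends of the path at ωB97M-V/def2-TZVP//B3LYP-D3(BJ)/def2-SVP in the gas phase.

The path shows a -18.3 kcal/mol reaction energy in electronic energy between the minima at the two ends of the path at B3LYP-D3(BJ)/def2-SVP in the gas phase.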